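All right, look at the drawing before you think about any energy: `C1COC([C:5]2=[CH:3][CH:1]=[CH:8][C@H:9]2[SiH3:7])O1>>C1COC([C@@:5]2([SiH3:7])[CH:9]=[CH:8][CH:1]=[CH:3]2)O1`. On the left you have a ring of five carbons, C5, C3, C1, C8 and C9. What makes C9 stand out? It is the one ring carbon with four single bonds, and it carries a hydrogen and the silyl group, Si7. Right next to it stands C5, which carries a second ring, a five-membered one with two oxygens, joined through the carbon between those oxygens. The double bonds of the left-hand structure are C5-C3 and C1-C8. Now go to the right-hand structure. What has moved? The silyl group now stands on C5, beside that oxygen-bearing ring, and C9 has kept its hydrogen.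

As drawn, from left to right, this step is a [1,5]-sigmatropic shift of a silyl group around a cyclopentadiene ring. Read bond by bond, Si7-C5 forms and Si7-C9 breaks. C9-C8 and C3-C1 each rise to a double bond, while C5-C3 and C1-C8 each drop to a single bond.

How high is the saddle point between these two structures? And is there just one number you can quote for it? Keep both questions in mind as we go. For all that follows, energies are given in electronic energy at ωB97M-V/def2-TZVP//B3LYP-D3(BJ)/def2-SVP in the gas phase, unless something else is named, and a barrier is counted from the reactant at its lowest located minimum. For this step the calculation arrives at a barrier in electronic energy above the reactant at its lowest located minimum at ωB97M-V/def2-TZVP//B3LYP-D3(BJ)/def2-SVP in the gas phase that comes to 12.9 kcal/mol.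

Does that number stay put when the level changes? Hold the geometries fixed and recompute the energies alone. Keeping the structures of the saddle point and of the minima on both sides as B3LYP-D3(BJ)/def2-SVP gave them, the barrier in electronic energy above the reactant at its lowest located minimum in the gas phase is 14.5 kcal/mol at B3LYP-D3(BJ)/def2-SVP, 11.8 kcal/mol at M06-2X/6-31G(d), 11.8 kcal/mol at M06-2X/def2-TZVP, 11.6 kcal/mol at PBE0-D3(BJ)/def2-SVP and 12.9 kcal/mol at ωB97M-V/def2-TZVP. How does each value compare with the level that produced the geometries? Take them one at a time. In electronic energy in the gas phase, the change from B3LYP-D3(BJ)/def2-SVP to M06-2X/6-31G(d)//B3LYP-D3(BJ)/def2-SVP lowers the barrier, counted from the reactant at its lowest located minimum, by 2.7 kcal/mol. Next, in electronic energy in the gas phase, the change from B3LYP-D3(BJ)/def2-SVP to M06-2X/def2-TZVP//B3LYP-D3(BJ)/def2-SVP lowers the barrier, counted from the reactant at its lowest located minimum, by 2.7 kcal/mol. Last, in electronic energy in the gas phase, the change from B3LYP-D3(BJ)/def2-SVP to PBE0-D3(BJ)/def2-SVP//B3LYP-D3(BJ)/def2-SVP lowers the barrier, counted from the reactant at its lowest located minimum, by 2.9 kcal/mol.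

And where does the step lead? The step shows a 2.5 kcal/mol reaction energy in electronic energy between the minima at the two ends of the path at B3LYP-D3(BJ)/def2-SVP in the gas phase. The step also shows a 1.7 kcal/mol reaction energy in electronic energy between the minima at the two ends of the path at ωB97M-V/def2-TZVP//B3LYP-D3(BJ)/def2-SVP in the gas phase.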